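Look at what is drawn, before you think about any energy. You have `Br[C:5]#[N+:3][O-:9]`, a chain of C5, N3 and O9, with bromine on C5 and a formal negative charge on O9. Beside it stands `CC[C:2](C(=O)OC)=[CH2:6]`, whose double bond joins C2 to C6. What sits on those two carbons? C2 carries an ethyl group and the ester group, while C6 is a bare methylene end.

The two ends of the chain can meet the two ends of the double bond in two ways. On the substituted carbon at oxygen path, C5-C6 forms and O9-C2 forms, as in `Br[C:5]#[N+:3][O-:9].CC[C:2](C(=O)OC)=[CH2:6]>>CC[C@@:2]1(C(=O)OC)[O:9][N:3]=[C:5](Br)[CH2:6]1`. On the substituted carbon at carbon path, C5-C2 forms and O9-C6 forms, as in `Br[C:5]#[N+:3][O-:9].CC[C:2](C(=O)OC)=[CH2:6]>>CC[C@:2]1(C(=O)OC)[C:5](Br)=[N:3][O:9][CH2:6]1`. In both, the double bond between C2 and C6 drops to a single bond, and the triple bond between C5 and N3 drops to a double bond. Both products carry a ring of five atoms, `CC[C@]1(C(=O)OC)CC(Br)=NO1` and `CC[C@@]1(C(=O)OC)CON=C1Br`.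

What should you expect from the structures alone? The forecaster reasoned that C5 would be electrophilic and hindered by its bromine. It reasoned that O9 would be the lean, nucleophilic end. The forecaster mistakenly thought that the ester group would leave C6 as the nucleophilic carbon of the double bond, when in fact the ester makes C6 the electrophilic one. On the forecaster's view, C2 should tolerate a developing positive charge best. Sending C5 to C2 would force two heavily substituted centres together, and it would pair an electrophilic carbon with what the forecaster took for the more electrophilic alkene carbon. Sending C5 to C6 would relieve that demand and, on the same mistaken premise, give the right polar match, while the small O9 would land on C2. Both lines of argument should then point the same way. The forecaster expected that the substituted carbon at oxygen path would have the lower barrier, and that the gap would be clear.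

Barriers are counted from the separated molecules; unless something else is named they are given in electronic energy, in the gas phase, at ωB97M-V/def2-TZVP//B3LYP-D3(BJ)/def2-SVP. The blind forecast that the substituted carbon at oxygen path would have the lower barrier holds: the barrier in electronic energy above the separated molecules at ωB97M-V/def2-TZVP//B3LYP-D3(BJ)/def2-SVP in the gas phase on the substituted carbon at oxygen path, 7.4 kcal/mol, is lower than that on the substituted carbon at carbon path, 9.8 kcal/mol. As for the size of the gap, the blind forecast of 3.0 kcal/mol for the gap by which the substituted carbon at oxygen path would lie below the other, both barriers taken in electronic energy above the separated molecules at ωB97M-V/def2-TZVP//B3LYP-D3(BJ)/def2-SVP in the gas phase, came out 0.6 kcal/mol too large, which counts as a hit.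

Now walk to the saddle points themselves. Both have the reacting atoms in a ring of five atoms, and in both the ester carbonyl group is s-cis to the reacting C2-C6 double bond. How long are the new bonds there? The optimised structure has lengths of 2.24 Å for C5-C6 and 2.50 Å for O9-C2 at the transition state of the substituted carbon at oxygen path. The rival saddle point shows lengths of 2.31 Å for C5-C2 and 2.25 Å for O9-C6 at the transition state of the substituted carbon at carbon path.

With those two structures in view, come to the verdict on the barriers. The substituted carbon at oxygen path is favoured over the substituted carbon at carbon path, of the paths computed, and the barrier in electronic energy above the separated molecules at ωB97M-V/def2-TZVP//B3LYP-D3(BJ)/def2-SVP in the gas phase of the substituted carbon at oxygen path lies 2.4 kcal/mol below that of the substituted carbon at carbon path.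

How far have the new bonds come by the saddle point? The bond orders are of Wiberg's kind, in the IAO basis, at B3LYP-D3(BJ)/def2-SVP. In those terms, the mean share of their change in bond order that the two forming bonds have made at the transition state of the substituted carbon at carbon path, 25%, and that at the transition state of the substituted carbon at oxygen path, 21%, are about the same. The transition state is early in both paths.

Do the two new bonds keep pace with each other within each structure? The synchronicity at the transition state of the substituted carbon at carbon path, 0.97, is larger than that at the transition state of the substituted carbon at oxygen path, 0.75. O9-C6 and C5-C2 are about equally far along at the transition state of the substituted carbon at carbon path.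

And what about the products at the end of each path? The reaction energy in electronic energy between the separate, relaxed molecules of the two sides at ωB97M-V/def2-TZVP//B3LYP-D3(BJ)/def2-SVP in the gas phase on the substituted carbon at oxygen path, -57.3 kcal/mol, is lower than that on the substituted carbon at carbon path, -53.9 kcal/mol.

One more pair of barriers remains for you to read, from the method that supplied the geometries: the barrier in electronic energy above the separated molecules at B3LYP-D3(BJ)/def2-SVP in the gas phase on the substituted carbon at oxygen path, 2.3 kcal/mol, is lower than that on the substituted carbon at carbon path, 4.7 kcal/mol.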